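`[CH2:7]=[S+:5][O-:3].[CH2:6]=[CH2:1]`

As drawn, the reacting atoms carry nothing beyond hydrogen and one another. C7 is a methylene end, double-bonded to S5, which bears the formal positive charge and is joined to O3, which bears the formal negative charge. C6 and C1 are the two methylene ends of ethylene, `[CH2:6]=[CH2:1]`. The new bonds C7-C6 and O3-C1 close a five-membered ring, `[CH2:6]1[CH2:1][O:3][S:5][CH2:7]1`, made up of C7, S5, O3, C1 and C6. C7-S5 drops to a single bond, and so does C6-C1. At the transition state the reacting atoms form a ring of five atoms.

The forecaster reasoned that ethylene had no activating group and that neither partner was especially electron poor or electron rich. It expected a barrier typical of an unactivated dipolar cycloaddition. It reasoned that a bent and polar dipole would distort easily toward the transition-state geometry, and that the barrier should stay under that of a purely hydrocarbon cycloaddition. For the whole step, the forecaster reasoned that two pi bonds, one of them a weak carbon-sulfur pi bond, would give way to two new sigma bonds. The weak sulfur-oxygen single bond in the product and the lost delocalisation of charge should count against that gain. It judged that the step should be clearly downhill on balance.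

Any number for this step needs its convention, and here barriers are counted from the separated molecules; unless something else is named they are given in electronic energy, in the gas phase, at ωB97M-V/def2-TZVP//B3LYP-D3(BJ)/def2-SVP. The calculation finds a 20.8 kcal/mol barrier in electronic energy above the separated molecules at ωB97M-V/def2-TZVP//B3LYP-D3(BJ)/def2-SVP in the gas phase. The blind forecast of 19.0 kcal/mol for the barrier in electronic energy above the separated molecules at ωB97M-V/def2-TZVP//B3LYP-D3(BJ)/def2-SVP in the gas phase lies 1.8 kcal/mol under the calculated value and counts as a hit. The step as a whole comes with a reaction energy of -36.9 kcal/mol in electronic energy between the separate, relaxed molecules of the two sides at ωB97M-V/def2-TZVP//B3LYP-D3(BJ)/def2-SVP in the gas phase. On the energy of the whole step, the blind forecast of -30.0 kcal/mol for the reaction energy in electronic energy between the separate, relaxed molecules of the two sides at ωB97M-V/def2-TZVP//B3LYP-D3(BJ)/def2-SVP in the gas phase lies 6.9 kcal/mol over the calculated value.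

The same saddle point can be quoted in other kinds of energy. Zero-point energy comes in next, with a 22.9 kcal/mol barrier in electronic energy with zero-point energy above the separated molecules at ωB97M-V/def2-TZVP//B3LYP-D3(BJ)/def2-SVP in the gas phase. The enthalpy scale has a 21.8 kcal/mol barrier in enthalpy above the separated molecules at ωB97M-V/def2-TZVP//B3LYP-D3(BJ)/def2-SVP in the gas phase. The harmonic treatment of free energy brings a 33.6 kcal/mol barrier in free energy (harmonic, 1 atm) above the separated molecules at ωB97M-V/def2-TZVP//B3LYP-D3(BJ)/def2-SVP in the gas phase. Treating the low modes after Grimme yields a 33.7 kcal/mol barrier in free energy (low modes after Grimme, 1 atm) above the separated molecules at ωB97M-V/def2-TZVP//B3LYP-D3(BJ)/def2-SVP in the gas phase.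

The standard state of a free energy names the reference concentration of each species; for a dissolved reaction it is a fixed molarity, whereas for gases it is a fixed pressure. The molar reference with harmonic modes gives a 31.8 kcal/mol barrier in free energy (harmonic, 1 M) above the separated molecules at ωB97M-V/def2-TZVP//B3LYP-D3(BJ)/def2-SVP in the gas phase. The molar reference with the low modes after Grimme gives a 31.8 kcal/mol barrier in free energy (low modes after Grimme, 1 M) above the separated molecules at ωB97M-V/def2-TZVP//B3LYP-D3(BJ)/def2-SVP in the gas phase.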